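`CCC[C:2]#[N+:4][S-:7].FC(F)[C:5]#[CH:3]>>CCC[c:2]1[n:4][s:7][cH:3][c:5]1C(F)F`

`Fc1ccccc1[C:2]#[N+:4][S-:7].FC(F)[C:5]#[CH:3]>>Fc1ccccc1-[c:2]1[n:4][s:7][cH:3][c:5]1C(F)F`

Each of the two reactions drawn here, read from left to right, is a 1,3-dipolar cycloaddition of a nitrile sulfide to an alkyne.

Single change between the two: the group on C2, a propyl chain in the propyl member and a 2-fluorophenyl ring in the 2-fluorophenyl member. In that ring the fluorine stands on the carbon next to the one bonded to C2. Everything else is drawn identically in both. The nitrile sulfide is the three-atom unit C2, N4, S7: C2 is triple-bonded to N4, N4 carries the formal plus charge, and S7 ends the chain with the formal minus charge. Its partner in both members is a terminal alkyne: C3 carries the hydrogen, C5 carries a difluoromethyl group, and the triple bond joins C3 and C5. Two bonds form: C2-C5 and S7-C3. No bond breaks as drawn. C2-N4 and C5-C3 stay in place, each a triple bond in the reactants and a ring bond in the product. Note for later: C2 is itself a reacting atom, so the changed group sits directly on an atom that gains a bond. Each product is a five-membered isothiazole ring. Walking round it gives S7, N4, C2, C5, C3. The propyl member's product has the propyl chain on C2 and the 2-fluorophenyl member's has the 2-fluorophenyl ring there; in both, the difluoromethyl group stays on C5 and the hydrogen on C3.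

Which barrier is the lower is said only for gaps over 1.0 kcal/mol; either member's barrier starts from the separated molecules; the energies at both levels rest on the geometries optimised at B3LYP-D3(BJ)/def2-SVP; the kind of energy and the medium stay the same throughout: electronic energy, in the gas phase.

At M06-2X/def2-TZVP the calculation gives 7.4 kcal/mol for the propyl member and 10.3 kcal/mol for the 2-fluorophenyl member: the propyl member has the lower barrier, by 2.9 kcal/mol.

At ωB97M-V/def2-TZVP one finds a barrier of 6.2 kcal/mol for the propyl member and of 8.2 kcal/mol for the 2-fluorophenyl member: the propyl member has the lower barrier, by 2.0 kcal/mol.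

The change from M06-2X/def2-TZVP to ωB97M-V/def2-TZVP moves the propyl member's barrier by -1.2 kcal/mol and the 2-fluorophenyl member's by -2.1 kcal/mol; with its sign, as the 2-fluorophenyl member's barrier less the propyl member's, the gap reads +2.9 kcal/mol and then +2.0 kcal/mol: a move of 0.9 kcal/mol.

For the 363 pairs counted in this class, which 281 reactions make up, 1.9 kcal/mol is the median size of a barrier's move and 0.1 kcal/mol that of a gap's; eight of ten gaps move by 0.4 kcal/mol or less; the order that is called at M06-2X/def2-TZVP, in 131 pairs, stands at ωB97M-V/def2-TZVP in 108, is turned round in none and is too close to call in 23; the count takes in this pair too.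

As for a further pair of this class, carry the gap over from M06-2X/def2-TZVP to ωB97M-V/def2-TZVP unchanged and allow 0.4 kcal/mol, which covers eight cases of ten; a barrier by itself moves by 1.9 kcal/mol in the median, at least twice as far as a gap (0.1 kcal/mol); what is counted is what the change of level does to a pair's gap, not the error of either level.

Worked on this pair: a move of 0.9 kcal/mol, beyond the allowance of 0.4 kcal/mol; the order of the two holds, with the propyl member the lower at M06-2X/def2-TZVP as at ωB97M-V/def2-TZVP.

How often such an estimate holds was counted on some computed cases of the class; for further cases it may hold less often.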